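The question: how high is the barrier on the way to the four-membered ring of `O=[C:2]1[O:9][C@@H:6](CC2OCCO2)[C@@H:8]1Br`, and what does the transition state look like?

The forecaster thought that the central ketene carbon and the aldehyde carbonyl would join in one elementary event and close a four-membered lactone ring. Read off the drawing, partner A is `O=[C:2]=[CH:8]Br`, which bears C2 and C8, and partner B is `[O:9]=[CH:6]CC1OCCO1`, which bears C6 and O9. Partner A has C2 between its terminal oxygen and C8, and C8 carries the bromine. Partner B has its aldehyde group at the end of a short chain, with a methylene linking C6 to a five-membered dioxolane ring. The drawn product holds a four-membered ring. Its ring atoms are C2, C8, C6 and O9, so C8-C6 forms and C2-O9 forms. C8-C2 drops to a single bond, and C6-O9 drops to a single bond. The bromine stays on C8, and the side chain stays on C6.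

The forecaster reasoned that C2 would be strongly electrophilic because of its two double bonds, one to oxygen and one to carbon. It argued that the bromine on C8 would draw off further electron density and make C2 more electrophilic still. The forecaster expected O9 to be the nucleophilic end of the aldehyde and to attack C2. It thought that C8 would carry partial negative character, and it reasoned that C8-C6 would have to wait until the oxygen lone pair was committed and C6 had become electrophilic enough. The forecaster pictured a transition state with C2-O9 short and C8-C6 still long. It reasoned that one bond would be almost made and the other only beginning; it concluded that the transition state would be central on the path, with the ring still far from closed. It judged that the bromine would make this ketene more reactive than a parent ketene, and it reasoned from this toward its estimate of the barrier.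

Now the calculation. Along the path the bonds change in one stage. The optimised saddle point has C8-C6 at 2.40 Å at the transition state. The forecast of 2.30 Å for C8-C6 is 0.10 Å shorter than the calculated value and counts as a hit. At the oxygen end of the new ring, the same structure has C2-O9 at 1.66 Å. The forecast of 1.85 Å for C2-O9 is 0.19 Å longer than the calculated value. At the far end of the path the ring is closed, with C8-C6 at 1.54 Å at the product end of the path and C2-O9 at 1.37 Å.

Energies come next. Unless something else is named, an energy here is a free energy (harmonic, 1 atm) at ωB97M-V/def2-TZVP on geometries from B3LYP-D3(BJ)/def2-SVP in the gas phase, and a barrier is counted from the complex of the two partners. The step as a whole carries a -26.7 kcal/mol reaction energy in free energy (harmonic, 1 atm) between the minima at the two ends of the path at ωB97M-V/def2-TZVP//B3LYP-D3(BJ)/def2-SVP in the gas phase. How high is the pass on the way there? Keeping the structures of the saddle point and of the minima on both sides as B3LYP-D3(BJ)/def2-SVP gave them, the barrier in free energy (harmonic, 1 atm) above the complex of the two partners in the gas phase is 22.4 kcal/mol at B3LYP-D3(BJ)/def2-SVP, 26.2 kcal/mol at M06-2X/def2-TZVP, 19.6 kcal/mol at PBE0-D3(BJ)/def2-SVP, 25.1 kcal/mol at ωB97X-D/def2-SVP and 25.6 kcal/mol at ωB97M-V/def2-TZVP. The blind forecast of 28.0 kcal/mol for the barrier in free energy (harmonic, 1 atm) above the complex of the two partners at ωB97M-V/def2-TZVP//B3LYP-D3(BJ)/def2-SVP in the gas phase lies 2.4 kcal/mol over the calculated value.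

What do the frontier orbitals of the two molecules look like? Partner A has the HOMO of partner A at -6.5 eV at B3LYP-D3(BJ)/def2-SVP and the LUMO of partner A at -2.3 eV at B3LYP-D3(BJ)/def2-SVP. Partner B has the HOMO of partner B at -6.7 eV at B3LYP-D3(BJ)/def2-SVP and the LUMO of partner B at -0.6 eV at B3LYP-D3(BJ)/def2-SVP. The gap from the HOMO of partner B to the LUMO of partner A at B3LYP-D3(BJ)/def2-SVP, 4.4 eV, is smaller than the gap from the HOMO of partner A to the LUMO of partner B at B3LYP-D3(BJ)/def2-SVP, 5.9 eV.

Which way does charge move on the climb? Charges are IAO charges and bond orders are Wiberg bond orders in the IAO basis, at B3LYP-D3(BJ)/def2-SVP. In these terms, partner A has taken up 0.13 e of charge at the transition state, and correspondingly partner B has given up 0.13 e of charge at the transition state. Atom by atom, the carbonyl oxygen of the aldehyde shows a charge of -0.38 e on O9 at the reactant end of the path beside a charge of -0.32 e on O9 at the transition state. Its carbon partner shows a charge of 0.28 e on C6 at the reactant end of the path beside a charge of 0.23 e on C6 at the transition state. On the ketene side, the calculation has a charge of 0.44 e on C2 at the reactant end of the path beside a charge of 0.44 e on C2 at the transition state, and the bromine-bearing carbon shows a charge of -0.44 e on C8 at the reactant end of the path beside a charge of -0.41 e on C8 at the transition state.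

How far have the bonds come at the saddle point? The two new bonds show a C8-C6 bond order of 0.28 and a C2-O9 bond order of 0.55. The bond order of C2-O9 at the transition state, 0.55, is larger than that of C8-C6, 0.28. The two bonds drawn double in the partners stand at a C8-C2 bond order of 1.35 at the transition state and a C6-O9 bond order of 1.43. Measured along the whole step, C8-C6 stands at 28% of its change in bond order, and C2-O9 stands at 52% of its change in bond order. The two forming bonds have made 40% of their change in bond order on average. The blind forecast that the transition state would be central holds: the transition state is central.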